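`C[S@+:6]([CH2-:1])[CH2:2][CH2:3]c1ccc(C#N)cc1`

H3-C1 forms, H3-C3 breaks and C2-S6 breaks in the reaction as drawn, `C[S@+:6]([CH2-:1])[CH2:2][CH2:3]c1ccc(C#N)cc1>>C[S:6][CH3:1].N#Cc1ccc([CH:3]=[CH2:2])cc1`. As drawn, from left to right, this step is an alpha',beta elimination of a free sulfonium ylide over five centres, the ylide carbon taking the beta hydrogen, giving an alkene and a sulfide.

What stands on the left? One molecule, `[CH2-:1][S@@+:6](C)[CH2:2][CH2:3]c1ccc(C#N)cc1`. S6 bears the formal positive charge, and C1, a methylene end, bears the formal negative charge. A methyl group stands on S6 as well. C2 is a methylene carbon joined to S6. C3 is the next carbon of the chain, and H3 is one of its two hydrogens. C3 also carries a benzene ring, with a cyano group para to the chain.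

What stands on the right? Two molecules, `CSC` and `[CH2:2]=[CH:3]c1ccc(C#N)cc1`. The first is dimethyl sulfide. The second is an alkene with C2 as its methylene end and the cyano-bearing ring on C3. Neither molecule carries a formal charge.

Where does each reacting atom end up? C1 becomes a methyl carbon of the sulfide. C3-C2 rises to a double bond, and S6 stands as the neutral sulfur of the sulfide.

A single level serves throughout, B3LYP-D3(BJ)/def2-SVP in the gas phase, for geometries and harmonic frequencies too; a reaction energy here is the product side's energy less the reactant side's, taken between the separate, relaxed molecules of the two sides; in this class one molecule becomes two. This step's reaction energy is -32.5 kcal/mol in electronic energy and -33.7 kcal/mol with zero-point energy: a correction of -1.2 kcal/mol.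

Zero-point energy is what vibrations hold even at absolute zero; two molecules made from one have fewer vibrations together than the one had. Across all classes, over 8,144 computed steps in which one molecule becomes two (none larger than 24 non-hydrogen atoms), the corrections centre on a median of -3.8 kcal/mol, with four in five between -5.0 kcal/mol and -2.4 kcal/mol; without a class to go by, the estimate is the electronic reaction energy less 3.8 kcal/mol, give or take 1.4 kcal/mol.

The 50 steps counted for this class have their median correction at -1.2 kcal/mol, and four in five of the corrections lie between -1.7 kcal/mol and -1.0 kcal/mol; this step's own correction lies inside that range. The class's rule gives a further step's reaction energy with zero-point energy as its electronic reaction energy less 1.2 kcal/mol, give or take 0.5 kcal/mol (how far that range reaches from its median); neither margin says how accurate a reaction energy is at this level: each measures the spread of the correction.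

This step by the coarser rule: -36.3 kcal/mol, against -33.7 kcal/mol from the calculation, a gap of 2.6 kcal/mol, outside that rule's margin of 1.4 kcal/mol. The class's rule on this step: -32.5 kcal/mol less 1.2 kcal/mol gives -33.7 kcal/mol, which is the computed value to the tenth; here the class's rule comes nearer.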